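In `Cl[C:5]([CH:7]=[C:3]=[O:9])=[O:8].FC[CH:4]=[O:1]>>FC[C@@H:4]1[O:8][C:5](Cl)=[CH:7][C:3](=[O:9])[O:1]1`, do O8-C4 and C3-O1 have to be made, and which bonds have to be broken?

The step drawn here, read from left to right, is a [4+2] cycloaddition of an alpha-oxoketene with a carbonyl compound to a 1,3-dioxin-4-one.

Yes, O8-C4 and C3-O1 are the two bonds that form, and they are the new bonds of the product side. Take the left side of the arrow one molecule at a time. `[O:9]=[C:3]=[CH:7][C:5](=[O:8])Cl` is the alpha-oxoketene: its ketene carbon C3 is the atom that takes O1, and its carbonyl oxygen O8 is the atom that takes C4. The chlorine on C5 makes that carbonyl an acid chloride. `[O:1]=[CH:4]CF` is fluoroacetaldehyde, the carbonyl compound: C4 is its aldehyde carbon and bears a fluoromethyl group, and O1 is its carbonyl oxygen.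

As for breaking, no pair of bonded atoms comes apart; double bonds give way to single ones. C4-O1 drops to a single bond. O8-C5 drops to a single bond. C7-C3 drops to a single bond. C5-C7 rises to a double bond, and this new ring double bond carries the chlorine at C5.

The right side is one molecule, `[O:9]=[C:3]1[CH:7]=[C:5](Cl)[O:8][C@@H:4](CF)[O:1]1`, with a six-membered ring. C3 ends as the carbonyl carbon of a cyclic ester. C4 is a stereocentre of the product, drawn in one configuration.

The level is B3LYP-D3(BJ)/def2-SVP in the gas phase, for geometries and harmonic frequencies too; the two reaction energies told here are taken between the separate, relaxed molecules of the two sides, as the product side's energy less the reactant side's; throughout this class two molecules become one. A correction of +5.6 kcal/mol leads from this step's reaction energy of -22.6 kcal/mol in electronic energy to -17.0 kcal/mol with zero-point energy. The correction is a change in zero-point energy, the energy that every vibration keeps even at absolute zero: two molecules end as one, so free motion has turned into further vibrations, and the product side holds more zero-point energy. Class aside, over 22,029 computed steps in which two molecules become one, none larger than 28 non-hydrogen atoms, the corrections centre on a median of +4.5 kcal/mol, with four in five between +3.4 kcal/mol and +5.6 kcal/mol; for a similar step of a class not counted here: add 4.5 kcal/mol to its electronic reaction energy; margin 1.1 kcal/mol. That count is mostly of cycloadditions, though, and a whole class of any kind can lie outside its margin. The 473 steps counted for this class have their median correction at +5.1 kcal/mol, and four in five of the corrections lie between +4.4 kcal/mol and +6.4 kcal/mol; this step's own correction lies inside that range. On a further step of the class the estimate of the reaction energy with zero-point energy is its electronic reaction energy plus 5.1 kcal/mol, give or take 1.3 kcal/mol (how far that range reaches from its median); what the margin covers is the correction's spread, not the error of a reaction energy. Worked on this step, the rule by the count of molecules gives -18.1 kcal/mol; computed: -17.0 kcal/mol; 1.1 kcal/mol apart, inside the count's margin of 1.1 kcal/mol. By the class's median, -22.6 kcal/mol plus 5.1 kcal/mol, the estimate for this step is -17.5 kcal/mol: a gap of 0.5 kcal/mol to the computed -17.0 kcal/mol, inside the class's margin of 1.3 kcal/mol; here the class's rule comes nearer.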